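This case begins at the reactant end of the path, before any bond has started to change, where the azimine `C/[N:4]=[N+:9](\C)[N-:7]C(=O)C(F)(F)F` and the alkene `N#CC[CH:5]=[CH2:3]` are two separate molecules. The whole step as drawn is `C/[N:4]=[N+:9](\C)[N-:7]C(=O)C(F)(F)F.N#CC[CH:5]=[CH2:3]>>C[N:4]1[N:9](C)[N:7](C(=O)C(F)(F)F)[C@@H:5](CC#N)[CH2:3]1`. The step drawn here, read from left to right, is a 1,3-dipolar cycloaddition of an azimine to an alkene.

At this end the azimine is an open chain of three nitrogen atoms, N4, N9 and N7. A double bond links N4 and N9, and a single bond links N9 and N7. The formal charges lie on the chain: positive on the central atom N9, negative on N7. Each of the three nitrogen atoms carries one substituent. N4 and N9 each bear a methyl group, and N7 bears a trifluoroacetyl group, whose carbonyl carbon is bonded directly to N7. The alkene has its double bond between C5 and C3. C3 is a methylene end with hydrogens alone on it. C5 carries one hydrogen and a cyanomethyl group, which places a methylene carbon between C5 and the cyano group.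

Two new bonds join the molecules. N4-C3 forms between the methyl-bearing end of the chain and the methylene end of the alkene. N7-C5 forms between the acylated end of the chain and the substituted alkene carbon. The two ends of the nitrogen chain are thus tied to the two alkene carbons, so a ring closes. N4-N9 drops to a single bond, and C3-C5 drops to a single bond. No atom is lost: the product holds every atom of both molecules.

The product is a saturated five-membered ring that runs N4, N9, N7, C5, C3 and back to N4, with its three nitrogen atoms in a row. Its formal charges are gone, and all three nitrogen atoms are neutral as drawn. Each group stays on the atom that held it: methyl on N4 and N9, trifluoroacetyl on N7, cyanomethyl on C5. C5 is now a stereocentre, drawn with a single configuration, and C3 is a ring methylene between C5 and N4. The transition state is endo, and in it the reacting atoms form a ring of five atoms.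

Energies are electronic, at B3LYP-D3(BJ)/def2-SVP in the gas phase, counted from the complex of the two partners; how far a bond has come means the share made of its change in Wiberg bond order between the path's two ends. The barrier comes to 15.2 kcal/mol, the reaction energy to -30.8 kcal/mol. The saddle point in numbers: N4-C3 2.06 Å (bond order 0.44) and N7-C5 2.12 Å (bond order 0.36). On the mean the two forming bonds have come 41% of their way at the saddle point; the 45 steps of its class computed alike show a median of 39%, eight of ten between 35% and 41%: this step lies at the upper edge of that span, within a point of its end. Of these steps the half with a reaction energy of -26.9 kcal/mol or under has its saddle points at a median of 38%, the other half at 40%: in this class the bonds have come less far at the saddle points of the more downhill steps; this step is of the more downhill half. From class to class: of the 87 classes computed alike, the third whose median reaction energies are the most downhill (-107.9 kcal/mol to -31.5 kcal/mol) has its classes' saddle points at a median of 27%, the middle third 39%, the third at the uphill end (-9.5 kcal/mol to +39.7 kcal/mol) 51%; this step's class, at -26.9 kcal/mol, is of the middle third; for related steps textbooks know this direction, the more downhill the earlier the saddle point, as the Hammond postulate. Eight of ten or more of the steps of this step's class keep within 4 points of its median; allow for as much on a next step of the class; less far the more downhill that next step is.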